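I start with what is drawn. The diene is `CC[c:9]1[cH:4][cH:6][cH:8]o1`, a five-membered ring with one oxygen. C9 carries the ethyl group and sits next to that oxygen. C8 sits on the oxygen's other side and bears only hydrogen. The partner is `N#C/[CH:3]=[CH:1]/Cl`. Its C3 carries the cyano group, and its C1 carries the chlorine.

Now the bonds. C9-C3 forms. C8-C1 forms. C4-C6 rises to a double bond. C3-C1, C9-C4 and C6-C8 each drop to a single bond. The reacting atoms make a ring of six at the transition state, and its shape is endo. The product is `CC[C@@]12C=C[C@@H](O1)[C@@H](Cl)[C@@H]2C#N`, with the oxygen as a bridge.

How high is the climb? The forecaster reasoned that the ring of the diene resists being deformed. It reasoned that this should make the addition sluggish. It thought the ethyl group would push electron density toward C8 and that the cyano group would make C1 the best place to receive it. The forecaster expected this pairing to trim the barrier a little. For the reaction energy, the forecaster argued that two new sigma bonds in place of two pi bonds should release energy. It expected the loss of the ring's special stabilisation and the bicyclic skeleton to take back much of that.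

I need a convention before any number: energies are given in electronic energy at ωB97M-V/def2-TZVP//B3LYP-D3(BJ)/def2-SVP in the gas phase, unless something else is named, and a barrier is counted from the separated molecules. On that footing the calculation finds a barrier in electronic energy above the separated molecules at ωB97M-V/def2-TZVP//B3LYP-D3(BJ)/def2-SVP in the gas phase that comes to 18.0 kcal/mol. On the climb, the blind forecast of 23.0 kcal/mol for the barrier in electronic energy above the separated molecules at ωB97M-V/def2-TZVP//B3LYP-D3(BJ)/def2-SVP in the gas phase was 5.0 kcal/mol too high. The product side comes out as a -16.5 kcal/mol reaction energy in electronic energy between the separate, relaxed molecules of the two sides at ωB97M-V/def2-TZVP//B3LYP-D3(BJ)/def2-SVP in the gas phase. The blind forecast of -14.0 kcal/mol for the reaction energy in electronic energy between the separate, relaxed molecules of the two sides at ωB97M-V/def2-TZVP//B3LYP-D3(BJ)/def2-SVP in the gas phase was 2.5 kcal/mol too high.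

That is one way to quote this saddle point. I go through the kinds of energy. With vibrations at rest, going from electronic energy to electronic energy with zero-point energy at B3LYP-D3(BJ)/def2-SVP in the gas phase raises the barrier, counted from the separated molecules, by 1.3 kcal/mol. Next, going from electronic energy to enthalpy at B3LYP-D3(BJ)/def2-SVP in the gas phase moves the barrier, counted from the separated molecules, by 0.6 kcal/mol, which counts as about the same. The free energy of activation is the free-energy gap between the saddle point and the chosen starting point, thermal and entropic terms included. In the plain harmonic form I get a barrier in free energy (harmonic, 1 atm) above the separated molecules at ωB97M-V/def2-TZVP//B3LYP-D3(BJ)/def2-SVP in the gas phase that comes to 32.7 kcal/mol. Treating the low modes differently, I get a barrier in free energy (low modes after Grimme, 1 atm) above the separated molecules at ωB97M-V/def2-TZVP//B3LYP-D3(BJ)/def2-SVP in the gas phase that comes to 33.1 kcal/mol. Changing the standard state leaves me with a barrier in free energy (low modes after Grimme, 1 M) above the separated molecules at ωB97M-V/def2-TZVP//B3LYP-D3(BJ)/def2-SVP in the gas phase that comes to 31.2 kcal/mol.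

Last, from where do I count? The same saddle point also shows a barrier in electronic energy above the complex of the two partners at ωB97M-V/def2-TZVP//B3LYP-D3(BJ)/def2-SVP in the gas phase that comes to 24.0 kcal/mol.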